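`N#C/[CH:4]=[CH:2]\[CH:6]=[CH2:5].FC(F)(F)[CH:8]=[O:7]`

I start with the ring in which the bonds change. Six reacting atoms make it up: C5, C6, C2 and C4 from `[CH2:5]=[CH:6]/[CH:2]=[CH:4]\C#N`, O7 and C8 from `[O:7]=[CH:8]C(F)(F)F`. I walk round it bond by bond. C5-C8 forms. C4-O7 forms. Those are the two new bonds, and they close the ring. C8-O7 drops to a single bond. C5-C6 drops to a single bond. C2-C4 drops to a single bond. C2-C6 rises to a double bond.

Now the groups. The cyano group stays on C4. The trifluoromethyl group stays on C8. The drawn result is `N#C[C@H]1C=CC[C@@H](C(F)(F)F)O1`, a six-membered ring with one oxygen in it. The transition state of this step is exo. I take that word as it stands and move on.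

I have one saddle point to price. What is open? How high is it? Which number do I mean when I say the barrier? If I keep the structures and change the method behind the energy, where does the number go? If I put a continuum around the same structures, does it move at all?

I need a convention before I answer any of that. What follows is electronic energy at ωB97M-V/def2-TZVP on geometries from B3LYP-D3(BJ)/def2-SVP in the gas phase wherever nothing else is named, with each barrier counted from the separated molecules. That is my reference, and I commit to it: this step has a barrier in electronic energy above the separated molecules at ωB97M-V/def2-TZVP//B3LYP-D3(BJ)/def2-SVP in the gas phase that comes to 25.3 kcal/mol.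

Now I hold the structures still and change the method alone. With the saddle point and the minima on both sides kept as optimised at B3LYP-D3(BJ)/def2-SVP, the barrier in electronic energy above the separated molecules in the gas phase comes to 19.0 kcal/mol at B3LYP-D3(BJ)/def2-SVP, 25.8 kcal/mol at B3LYP/6-31G(d), 23.6 kcal/mol at M06-2X/6-311+G(d,p) and 25.3 kcal/mol at ωB97M-V/def2-TZVP.

Next I take each shift against the level that made the geometries. One comparison comes from the small basis. Going from B3LYP-D3(BJ)/def2-SVP to B3LYP/6-31G(d)//B3LYP-D3(BJ)/def2-SVP, in electronic energy in the gas phase, raises the barrier, counted from the separated molecules, by 6.8 kcal/mol (this shift includes the effect of dropping the dispersion correction). The other comes from the second functional. Going from B3LYP-D3(BJ)/def2-SVP to M06-2X/6-311+G(d,p)//B3LYP-D3(BJ)/def2-SVP, in electronic energy in the gas phase, raises the barrier, counted from the separated molecules, by 4.7 kcal/mol.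

The continuum question is left. Four settings remain, two models for each of two solvents. I take them one at a time. Going from the gas phase to a conductor-like polarizable continuum model of acetonitrile at B3LYP-D3(BJ)/def2-SVP, in electronic energy, moves the barrier, counted from the separated molecules, by 0.4 kcal/mol, which counts as about the same. The other model of that solvent comes next: going from the gas phase to the SMD (solvation model based on density) continuum model of acetonitrile at B3LYP-D3(BJ)/def2-SVP, in electronic energy, moves the barrier, counted from the separated molecules, by 0.3 kcal/mol, which counts as about the same. Then I swap the solvent: going from the gas phase to a conductor-like polarizable continuum model of toluene at B3LYP-D3(BJ)/def2-SVP, in electronic energy, moves the barrier, counted from the separated molecules, by 0.3 kcal/mol, which counts as about the same. One setting remains: going from the gas phase to the SMD (solvation model based on density) continuum model of toluene at B3LYP-D3(BJ)/def2-SVP, in electronic energy, moves the barrier, counted from the separated molecules, by 0.1 kcal/mol, which counts as about the same.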